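`CC[CH:5]=[N+:4]=[N-:6].FC(F)[C:9]#[CH:8]`

An ethyl group and one hydrogen sit on C5, the carbon of the diazo compound `CCC=[N+]=[N-]`, and a difluoromethyl group sits on C9 of the alkyne `[CH:8]#[C:9]C(F)F`, whose other end, C8, carries one hydrogen; the reaction as drawn is `CC[CH:5]=[N+:4]=[N-:6].FC(F)[C:9]#[CH:8]>>CC[C@H:5]1[N:4]=[N:6][CH:8]=[C:9]1C(F)F`. As drawn, from left to right, this step is a 1,3-dipolar cycloaddition of a diazo compound to an alkyne. In the diazo compound, C5 is double-bonded to N4, which carries a formal positive charge, and N4 is double-bonded to N6, which carries a formal negative charge. Two bonds form: C5-C9 joins the carbon of the diazo compound to the alkyne carbon that bears the difluoromethyl group, and N6-C8 joins the outer nitrogen to the alkyne carbon that bears hydrogen. C5-N4 drops to a single bond. C9-C8, a triple bond in the alkyne, is a double bond in the product. The product `CC[C@H:5]1[N:4]=[N:6][CH:8]=[C:9]1C(F)F` is a five-membered ring of C5, N4, N6, C8 and C9, and it carries no formal charges. Its C5 has four different neighbours, namely hydrogen, the ethyl group, N4 and C9, and is drawn with one configuration. Each barrier stands above the separated molecules; the barriers told here are electronic energies, all at B3LYP-D3(BJ)/def2-SVP; the geometries are those optimised in the gas phase, and a solvent model enters by single-point energies on them. The barrier of this step is 5.2 kcal/mol in the gas phase, 5.9 kcal/mol in a conductor-like polarizable continuum model of toluene: a change of +0.7 kcal/mol. Looking at all 739 counted steps of this class, the median of the shifts is +1.0 kcal/mol, and +0.1 kcal/mol to +1.7 kcal/mol is the span of eight in ten; this step is one of the counted; it lies within that span. Where a further step of this class comes in, its barrier in the gas phase plus 1.0 kcal/mol stands for the one in the conductor-like model of toluene; the margin on that is 0.9 kcal/mol, the farthest that the span runs from its median; the margin takes up the spread of the shift: how near a continuum model comes to a real solvent is another matter; more than half of the median shift is margin here (0.9 kcal/mol of 1.0 kcal/mol): the direction carries to a further step, the size much less so. Worked through for this step, 5.2 kcal/mol plus 1.0 kcal/mol equals 6.2 kcal/mol; in the conductor-like model of toluene the calculation finds 5.9 kcal/mol, and that leaves 0.3 kcal/mol, inside the margin; with nothing added the gap would be 0.7 kcal/mol.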